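A: Look at the two reactants as drawn, `C/[CH:6]=[N:4]/[C:9](N)=[C:2](C)C` and `C/[CH:6]=[N:4]/[C:9](O)=[C:2](C)C`. In each, C2 carries two methyl groups and is double-bonded to C9; C9 is bonded to N4; N4 is double-bonded to C6, which carries one methyl group and one hydrogen.

B: And the one difference?

A: The group on C9. One member has an amino group there, the other a hydroxy group. All other atoms are the same.

B: Where does C9 sit relative to the new bond?

A: Next to it. C2-C6 forms and closes a four-membered ring, as in `C[C:2](C)=[C:9](N)/[N:4]=[CH:6]/C>>C[C:2]1(C)[C:9](N)=[N:4][CH:6]1C`. C9 itself takes no new partner. C9-C2 drops to a single bond, C9-N4 rises to a double bond, and C6-N4 drops to a single bond.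

B: Then the varied group stands on an atom shared by two of the bonds that change order. What does the exchange do to the barrier? How long is C2-C6 at each saddle point? Where does each ring closure come out in energy?

A: The convention for the energies comes before any of them: barriers are counted from the reactant as the data set optimised it on its own; unless something else is named they are given in electronic energy, in the gas phase, at B3LYP-D3/TZVP. The energies are the RGD1 data set's own, at B3LYP-D3/TZVP; the set assigned each saddle point to its reaction with a trained classifier and reports no path followed from any of them at a DFT level; bond orders and charges are ours, at B3LYP-D3(BJ)/def2-SVP on the data set's geometries.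

B: Good. Now the barrier.

A: For this pair the calculation finds that from the amino member to the hydroxy member the barrier in electronic energy at B3LYP-D3/TZVP in the gas phase (above the reactant as the data set optimised it on its own) goes up by 5.7 kcal/mol, from 33.8 kcal/mol to 39.5 kcal/mol.

B: Next the two transition states. In both, the reacting atoms form a ring of four atoms. What about the forming bond?

A: In the optimised saddle points, C2-C6 at the transition state of the amino member, 2.20 Å, and that bond at the transition state of the hydroxy member, 2.19 Å, are about the same.

B: And how far the bonds have changed there?

A: A note on the measure behind that: the bond orders are of Wiberg's kind, in the IAO basis, at B3LYP-D3(BJ)/def2-SVP on the data set's geometries. By it, the transition state is central in both members.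

B: That leaves the product side, `CC1N=C(N)C1(C)C` against `CC1N=C(O)C1(C)C`.

A: On the two ring closures, the reaction energy in electronic energy at B3LYP-D3/TZVP in the gas phase (between the molecules of the two sides, each as the data set optimised it on its own) for the hydroxy member, 1.9 kcal/mol, is higher than that for the amino member, 0.5 kcal/mol.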